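Let us start with what you can read straight off the two drawings. The first partner is `C[N:8]([NH2:6])[CH3:4]`. Its central nitrogen N8 carries three things: a methyl group that takes no part, the amino nitrogen N6, and the methyl carbon C4 with the hydrogen H4 on it. The second partner is `[O:3]=[C:7]=[CH2:10]`. Here C7 sits in the middle, doubly bonded to the oxygen O3 on one side and to the methylene carbon C10 on the other.

What comes out? The products are `C[N:8]=[CH2:4]` and `[CH3:10][C:7](=[O:3])[NH2:6]`. Compare them with the starting pair and you can list the changes yourself. N6 ends up on C7, so C7-N6 forms. H4 ends up on C10, so C10-H4 forms. To pay for that, C4-H4 breaks and N8-N6 breaks. C4-N8 rises to a double bond, and C10-C7 drops to a single bond. Trace the atoms round: H4, C4, N8, N6, C7, C10 and back to H4. Six of the seven named atoms form a ring at the transition state, and O3 stays outside it.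

That leaves you with questions the drawings cannot answer. Where on the path does the transition state lie? How high is it? Do the four bonds that form and break change as one, or in a sequence?

Two conventions are needed for what comes next. For the energies, barriers are counted from the complex of the two partners; unless something else is named they are given in electronic energy, in the gas phase, at B3LYP-D3(BJ)/def2-SVP. For the bonds, by bond order is meant the Wiberg bond order in the IAO basis, by charge the IAO charge.

Now walk along the path and stop at the top. What is there to look at? Look at the two nitrogen bonds of N6, the one to C7 and the one to N8, and then at where H4 sits between C4 and C10. In the calculation, at 71% of the stretch of the path in which the bonds change the electronic energy at B3LYP-D3(BJ)/def2-SVP in the gas phase is 30.3 kcal/mol above the complex of the two partners, with C10-H4 at 1.93 Å (bond order 0.14), C7-N6 at 1.46 Å (0.94), C4-H4 at 1.16 Å (0.78), N8-N6 at 1.92 Å (0.52). This top is the transition state, and the transition state comes at 71% of the stretch of the path in which the bonds change.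

How high is the climb, then? The optimised saddle point corresponds to a 30.3 kcal/mol barrier in electronic energy above the complex of the two partners at B3LYP-D3(BJ)/def2-SVP in the gas phase. A single-point energy on the same geometry yields a 39.0 kcal/mol barrier in electronic energy above the complex of the two partners at ωB97M-V/def2-TZVP//B3LYP-D3(BJ)/def2-SVP in the gas phase.

What about the sequence? Take the nitrogen end of the ring: along the path C7-N6 changes before N8-N6. Now set the new bond at C7 against the hydrogen: along the path C7-N6 changes before C4-H4, and along the path C10-H4 lags behind C7-N6. And the two bonds of H4 itself? Here along the path C4-H4 and C10-H4 change together.

Go on to the product end of the stretch. Keep your eye on H4 again, and on the distance between the two nitrogens, which tells you whether the two fragments still hold on to each other. Computed there, at 98% of the stretch of the path in which the bonds change the electronic energy at B3LYP-D3(BJ)/def2-SVP in the gas phase is 14.5 kcal/mol below the complex of the two partners, with C10-H4 at 1.11 Å (bond order 0.87), C7-N6 at 1.37 Å (1.17), C4-H4 at 1.94 Å (0.05), N8-N6 at 2.21 Å (0.06).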